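What does this step do to its atoms, and how high is its barrier? Let us read the drawing together: `COc1ccccc1[B@@H-:7](C)[N+:8](C)=[CH2:4]>>COc1ccccc1[B:7](C)[N:8](C)[CH3:4]`. As drawn, from left to right, this step is a hydride shift from boron to carbon in the Lewis adduct of a borane and an imine. The step starts from the Lewis adduct of the borane and the imine, and the B-N bond stays; the saddle point and the path are computed here for that adduct alone, in the gas phase. Look at B7 in the reactant. It holds four neighbours: a methyl group, H7, N8 and an aryl ring whose methoxy group stands on the ring carbon next to the one bonded to boron. B7 carries a formal negative charge. Its neighbour N8 carries a formal positive charge and holds a methyl group, B7 and C4, and a double bond joins it to C4. C4 is a methylene end with two hydrogens. Now watch H7. The B7-H7 bond breaks, the H7-C4 bond forms, and H7 passes from B7 to C4. C4-N8 drops to a single bond. In the product C4 has three hydrogens and is a methyl group on N8, which now holds two methyl groups and B7. B7 has three neighbours, and neither B7 nor N8 carries a formal charge. Barriers are heights above the reactant at its lowest located minimum; no structure was relaxed in a solvent model: each such model acts on the gas-phase geometries as they are; all barriers rest on electronic energies from B3LYP-D3(BJ)/def2-SVP. For this step a barrier of 29.6 kcal/mol in the gas phase stands beside one of 32.2 kcal/mol in a conductor-like polarizable continuum model of acetonitrile; that makes a shift of +2.6 kcal/mol. With 108 steps of this class counted, this change of medium moves the barrier by +2.7 kcal/mol in the median; +1.9 kcal/mol to +3.3 kcal/mol covers eight of ten steps; this step is one of the counted; it lies within that span. Turning to a further step of this class, the estimate of the barrier in the conductor-like model of acetonitrile is the value in the gas phase plus 2.7 kcal/mol; the margin that goes with the estimate is 0.8 kcal/mol, the span's greatest distance from the median; that margin is on the change of medium alone. Worked through for this step, 29.6 kcal/mol plus 2.7 kcal/mol equals 32.3 kcal/mol, and the calculation in the conductor-like model of acetonitrile has 32.2 kcal/mol, and that leaves 0.1 kcal/mol, inside the margin; with nothing added the gap would be 2.6 kcal/mol.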